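The bromo member: `Br[C:6]([CH:4]=[CH2:3])=[CH2:7].C[N:8]=[O:5]>>C[N:8]1[CH2:3][CH:4]=[C:6](Br)[CH2:7][O:5]1`. The methyl member: `C[C:6]([CH:4]=[CH2:3])=[CH2:7].C[N:8]=[O:5]>>C[C:6]1=[CH:4][CH2:3][N:8](C)[O:5][CH2:7]1`.

Read from left to right, both reactions drawn here are of one class: each is a hetero-Diels-Alder reaction of a diene with a heterodienophile.

Same in both: the heterodienophile is nitrosomethane, with a methyl group on N8 and a double bond N8-O5. The diene is a chain of four carbons, C3, C4, C6 and C7, with double bonds at C3-C4 and C6-C7. In the same step C3-N8 forms and C7-O5 forms, and no bond is drawn as breaking. C3-C4 and C6-C7 each drop to a single bond, N8-O5 drops to a single bond, and C4-C6 rises to a double bond. The one group that changes sits on C6: a bromine atom in the bromo member, a methyl group in the methyl member. C6 is an inner diene carbon, directly next to C7, which takes the new bond to O5. Each product is a six-membered ring of N8, C3, C4, C6, C7 and O5, with its double bond at C4-C6 and the varied group still on C6.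

Both members' barriers are counted from the separated molecules; the barriers are given in electronic energy, all of them at B3LYP-D3(BJ)/def2-SVP; one set of geometries, from the gas phase, serves both media; which barrier is the lower is said only for gaps over 1.0 kcal/mol. The bromo member's barrier stands at 4.1 kcal/mol and the methyl member's at 5.4 kcal/mol in the gas phase: the two lie 1.3 kcal/mol apart, and the bromo member has the lower barrier. In a conductor-like polarizable continuum model of toluene the calculation gives 4.8 kcal/mol for the bromo member and 5.9 kcal/mol for the methyl member; between the two lies a gap of 1.1 kcal/mol, the bromo member being the lower. From the gas phase to the conductor-like model of toluene the bromo member's barrier moves by +0.7 kcal/mol and the methyl member's by +0.5 kcal/mol; taken as the methyl member's barrier less the bromo member's, the gap is +1.3 kcal/mol in the gas phase and +1.1 kcal/mol in the conductor-like model of toluene, a move of 0.2 kcal/mol. For the 507 pairs counted in this class, which 515 reactions make up, by size, the median move is 0.5 kcal/mol for a barrier and 0.3 kcal/mol for a gap, and eight gaps of ten move by 0.7 kcal/mol or less; among the 355 pairs with a called gap in the gas phase the order is the same in the conductor-like model of toluene for 337, the other way round for none and too close to call for 18; this pair is one of those counted. With a further pair of the class in view, the gap in the conductor-like model of toluene is usually found within 0.7 kcal/mol of the gap in the gas phase; a barrier by itself moves by 0.5 kcal/mol in the median, more than a gap (0.3 kcal/mol) but less than twice as far; these numbers leave aside how near the continuum model comes to the truth. Worked on this pair: a move of 0.2 kcal/mol, within the allowance of 0.7 kcal/mol; the order of the two holds, with the bromo member the lower in the gas phase as in the conductor-like model of toluene.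

How often such an estimate holds was counted on some computed cases of the class; for further cases it may hold less often.

B3LYP-D3(BJ)/def2-SVP puts the gas-phase barriers too low: on the same geometries ωB97M-V/def2-TZVP gives 13.3 kcal/mol for the bromo member and 14.8 kcal/mol for the methyl member.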